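What did the forecaster see first in `COc1cccc([N:2]=[N+:7]=[N-:6])c1.O=C[CH:4]=[CH2:3]>>COc1cccc([N:2]2[N:7]=[N:6][C@@H:4](C=O)[CH2:3]2)c1`? It reasoned that the azide would act as the dipole and the alkene of the enal as the group that receives it.

As drawn, from left to right, this step is a 1,3-dipolar cycloaddition of an azide to an alkene.

Partner A is `COc1cccc([N:2]=[N+:7]=[N-:6])c1`, which bears N2, N6 and N7, and partner B is `[CH2:3]=[CH:4]C=O`, which bears C3 and C4.

Before anything is claimed, what can be read off the drawing alone? N2 carries the aryl ring and is joined to N7, and N7 is joined to the terminal N6. C3 is the methylene end of the alkene, and C4 bears the aldehyde. Two bonds form, N2-C3 and N6-C4. The ring of the product has five atoms, with N7 standing between N2 and N6.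

What must one know to guess the two new lengths? The forecaster reasoned that N2 is the nucleophilic end of the dipole. It reasoned that the filled orbital of partner A is largest on N2. It reasoned that the empty orbital of partner B is largest on C3. The strongest overlap should then lie at N2-C3, so that bond should be the more advanced and N6-C4 should lag. It guessed a length for each of the two.

And what should the climb cost? The azide would have to bend, and the alkene would have to give up conjugation. A single aldehyde should give only moderate activation. It guessed a figure for the barrier above the complex from these costs.

How should the transition state look? The partial bonds should still be long, and the conjugation of partner B should remain largely intact. The forecaster concluded that the transition state would be early.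

All of that is reasoning from drawings, so each claim now needs its number. Does anything stop on the way between the two ends? The path runs in one stage.

How wide is the gap between the reacting atoms at the saddle point? Start with the nitrogen that bears the aryl ring: the optimised structure has an N2-C3 distance of 2.03 Å at the transition state. The forecast of 2.12 Å for N2-C3 proved 0.09 Å too long, which counts as a hit.

What of the terminal nitrogen and the carbon that bears the aldehyde? In the calculation they stand at an N6-C4 distance of 2.26 Å. The forecast of 2.32 Å for N6-C4 proved 0.06 Å too long, which counts as a hit.

For scale, the closed ring has an N2-C3 distance of 1.46 Å at the product end of the path and an N6-C4 distance of 1.49 Å.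

A distance is one measure, and a sceptic wants a second one that counts how much bond is present. Here bond orders are Wiberg bond orders in the IAO basis, at B3LYP-D3(BJ)/def2-SVP. The saddle point carries an N2-C3 bond order of 0.40 at the transition state and an N6-C4 bond order of 0.30.

What remains of the bonds that give up order? The calculation has an N2-N7 bond order of 1.39, a C3-C4 bond order of 1.48 and an N7-N6 bond order of 2.13.

How much of the whole change do the new bonds show? N2-C3 stands at 41% of its change in bond order, and N6-C4 stands at 31% of its change in bond order. The two forming bonds have made 36% of their change in bond order on average. The two also come with a synchronicity of 0.86 at the transition state.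

Where on the path does all this place the saddle point? The blind forecast that the transition state would be early holds: this is an early transition state.

Next, the orbitals of the two molecules. Partner A has the HOMO of partner A at -6.1 eV at B3LYP-D3(BJ)/def2-SVP and the LUMO of partner A at -1.0 eV at B3LYP-D3(BJ)/def2-SVP. Partner B has the HOMO of partner B at -7.2 eV at B3LYP-D3(BJ)/def2-SVP and the LUMO of partner B at -2.1 eV at B3LYP-D3(BJ)/def2-SVP. The gap from the HOMO of partner B to the LUMO of partner A at B3LYP-D3(BJ)/def2-SVP, 6.1 eV, is larger than the gap from the HOMO of partner A to the LUMO of partner B at B3LYP-D3(BJ)/def2-SVP, 4.1 eV.

Energies need a convention before they mean anything: energies are given in electronic energy at ωB97M-V/def2-TZVP//B3LYP-D3(BJ)/def2-SVP in the gas phase and a barrier is counted from the complex of the two partners, unless something else is named.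

What does the whole step deliver from one end to the other? The path ends with a reaction energy that comes to -24.6 kcal/mol in electronic energy between the minima at the two ends of the path at ωB97M-V/def2-TZVP//B3LYP-D3(BJ)/def2-SVP in the gas phase.

And who pays for reaching the saddle point? Bending the azide into its shape there takes an electronic distortion energy of partner A of 19.0 kcal/mol at B3LYP-D3(BJ)/def2-SVP in the gas phase. Bending the enal takes an electronic distortion energy of partner B of 7.3 kcal/mol at B3LYP-D3(BJ)/def2-SVP in the gas phase.

What comes back once the two distorted molecules touch? Their contact brings an electronic interaction energy of -15.5 kcal/mol between the two distorted partners at the transition state at B3LYP-D3(BJ)/def2-SVP in the gas phase.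

Do these three items close the account? The 19.0 kcal/mol of electronic energy to distort partner A, the 7.3 kcal/mol of electronic energy to distort partner B and the electronic interaction energy of -15.5 kcal/mol between them add up to the barrier of 10.8 kcal/mol in electronic energy above the separated molecules at B3LYP-D3(BJ)/def2-SVP in the gas phase.

One question remains, the height of the climb from the complex. The step has a barrier that comes to 19.8 kcal/mol in electronic energy above the complex of the two partners at ωB97M-V/def2-TZVP//B3LYP-D3(BJ)/def2-SVP in the gas phase. The blind forecast of 17.0 kcal/mol for the barrier in electronic energy above the complex of the two partners at ωB97M-V/def2-TZVP//B3LYP-D3(BJ)/def2-SVP in the gas phase proved 2.8 kcal/mol too low.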